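I begin where the forecaster began. It had the structures, the bonds that change, the level, the medium and the question, and it had no number from the calculation. So I start with the drawing too.

The step is `Fc1cccc([N:4]=[N+:1]=[N-:3])c1.FC(F)(F)C[C:2]#[CH:7]>>Fc1cccc(-[n:4]2[n:1][n:3][cH:7][c:2]2CC(F)(F)F)c1`.

As drawn, from left to right, this step is a 1,3-dipolar cycloaddition of an azide to an alkyne.

Partner A is `[N-:3]=[N+:1]=[N:4]c1cccc(F)c1`, which bears N1, N3 and N4, and partner B is `[CH:7]#[C:2]CC(F)(F)F`, which bears C2 and C7.

I read the atoms one by one. N4 carries the aryl ring, and that ring carries a fluorine. N1 sits between N4 and N3. N3 is the terminal nitrogen. C2 is the internal alkyne carbon and carries the methylene group, which leads on to the trifluoromethyl group. C7 is the terminal alkyne carbon and carries the hydrogen. Two bonds form: N4-C2 and N3-C7. The product holds a five-membered ring, with the aryl ring on one nitrogen and the fluorinated chain on the neighbouring carbon.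

Now the forecaster's reasoning, step by step. The forecaster reasoned that the azide would have to bend and that the triple bond would have to partly break. It also reasoned that two molecules joining into one would pay a penalty in free energy. The forecaster argued that all of these costs would enter the barrier.

Next, the two distances. The forecaster mistook N3 for the more nucleophilic end, which in an azide is the substituted nitrogen, here N4. It reasoned that C7 would be the less hindered and more electrophilic carbon. It expected a shorter N3-C7 distance than N4-C2 distance at the transition state.

Then the position on the path. It expected both distances to stay beyond bonded values and the azide to be clearly bent already. It concluded that the transition state would sit centrally.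

Now I turn to the calculation, and I fix the setting before any energy: the setting, unless another is named: free energy (low modes after Grimme, 1 M), ωB97M-V/def2-TZVP//B3LYP-D3(BJ)/def2-SVP, the gas phase, with a barrier measured from the separated molecules.

How high is the climb? The calculation gives a 31.8 kcal/mol barrier in free energy (low modes after Grimme, 1 M) above the separated molecules at ωB97M-V/def2-TZVP//B3LYP-D3(BJ)/def2-SVP in the gas phase.

The blind forecast of 37.0 kcal/mol for the barrier in free energy (low modes after Grimme, 1 M) above the separated molecules at ωB97M-V/def2-TZVP//B3LYP-D3(BJ)/def2-SVP in the gas phase was 5.2 kcal/mol too high.

I commit to that height and go on to the whole step. The calculation arrives at a reaction energy that comes to -53.2 kcal/mol in free energy (low modes after Grimme, 1 M) between the separate, relaxed molecules of the two sides at ωB97M-V/def2-TZVP//B3LYP-D3(BJ)/def2-SVP in the gas phase.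

Along the path the bonds change in one stage.

Now the saddle point itself, one forming bond at a time. The optimised structure has an N4-C2 distance of 2.25 Å at the transition state.

The forecast of 2.30 Å for N4-C2 was 0.05 Å too long, which counts as a hit.

The partner bond comes out with an N3-C7 distance of 2.09 Å.

The forecast of 2.15 Å for N3-C7 was 0.06 Å too long, which counts as a hit.

For scale, I set beside these an N4-C2 distance of 1.37 Å at the product end of the path and an N3-C7 distance of 1.36 Å.

What motion crosses the saddle? The structure has a single imaginary frequency of 413i cm-1. Of the stretching of the two forming bonds in the imaginary mode, N3-C7 makes up 69%.

How far have the bonds come? I need a scale for that. Here it is: charges are IAO charges and bond orders are Wiberg bond orders in the IAO basis, at B3LYP-D3(BJ)/def2-SVP.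

The forming bonds show an N4-C2 bond order of 0.25 at the transition state and an N3-C7 bond order of 0.34. Inside the two partners I read an N1-N3 bond order of 2.12 and a C2-C7 bond order of 2.52.

Has charge moved between the partners? Partner A has taken up 0.03 e of charge at the transition state, and partner B has given up 0.03 e of charge at the transition state.

I put the progress of the bonds down last. N4-C2 has made 20% of its change in bond order at the transition state, and N3-C7 has made 25% of its change in bond order. The two forming bonds have made 23% of their change in bond order on average.

The blind forecast that the transition state would be central does not hold: this is an early transition state.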